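On seeing `C/C=[C:5](\C)[CH:6]=[O:8]>>[O+:8]#[C-:6].C/C=[CH:5]\C`, the forecaster thought of a unimolecular loss of carbon monoxide from an unsaturated aldehyde. The drawn structures fix the bookkeeping of the case. In `C/C=[C:5](\C)[CH:6]=[O:8]`, C6 carries H6, is doubly bonded to O8 and is joined to C5. C5 is an alkene carbon that also bears a methyl group, and its double bond runs to a carbon with the second methyl group. On the right-hand side, C6 and O8 stand alone as `[C-:6]#[O+:8]`, and the remaining skeleton is `C/C=[CH:5]\C`, with the former H6 now on C5. The bond C5-H6 forms, while C6-H6 and C5-C6 break, all in the same step.

The forecaster pictured a three-center process. H6 would shift from C6 to C5 across a breaking C5-C6 bond, and O8 would tighten toward C6 as the fragment departed. The forecaster expected the barrier to come from two demands made at once. H6 would have to pass through a bridging arrangement, partly bound to both carbons. C6 would be stripped of a substituent with no good acceptor orbital to compensate until the carbon monoxide was almost formed. The forecaster judged that the alkene on C5 would give the moving hydrogen scant help, and that the two methyl groups would stand by as spectators. The forecaster inferred a figure for the barrier from these costs. It reasoned that the stability of the carbon monoxide would reach the transition state only late, once C5-C6 was largely severed. At the saddle point the forecaster expected C5-C6 to be stretched past a single bond, and it expected C5-H6 to be still appreciably long. The forecaster concluded that the transition state would be late, since the carbon-carbon cleavage and the carbon-oxygen contraction would be advanced by then.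

The discussion now turns to the calculation, and a word on convention comes ahead of the energies: barriers are counted from the minimum at the reactant end of the path; unless something else is named they are given in electronic energy, in the gas phase, at M06-2X/def2-TZVP//B3LYP-D3(BJ)/def2-SVP. For the shift of H6 and the loss of carbon monoxide, the calculation gives a barrier in electronic energy above the minimum at the reactant end of the path at M06-2X/def2-TZVP//B3LYP-D3(BJ)/def2-SVP in the gas phase that comes to 97.1 kcal/mol. The blind forecast of 78.0 kcal/mol for the barrier in electronic energy above the minimum at the reactant end of the path at M06-2X/def2-TZVP//B3LYP-D3(BJ)/def2-SVP in the gas phase came out 19.1 kcal/mol too low. The step as a whole carries a 2.8 kcal/mol reaction energy in electronic energy between the minima at the two ends of the path at M06-2X/def2-TZVP//B3LYP-D3(BJ)/def2-SVP in the gas phase.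

The next matter is the geometry of the saddle point, which has a single imaginary frequency of 1470i cm-1. In the optimised structure a ring of three atoms, C5, C6 and H6, stands at the centre, with O8 outside it. For the new bond the calculation has C5-H6 at 1.10 Å at the product end of the path and C5-H6 at 1.40 Å at the transition state. The forecast of 1.40 Å for C5-H6 came out exactly right, which counts as a hit. The old bond to H6 runs from C6-H6 at 1.12 Å at the reactant end of the path to C6-H6 at 1.48 Å at the transition state. Between the two carbons the structures give C5-C6 at 1.49 Å at the reactant end of the path and C5-C6 at 1.42 Å at the transition state. The forecast of 2.05 Å for C5-C6 came out 0.63 Å too long.

Lengths alone leave open how far each bond has come, and a second measure is needed; here by bond order is meant the Wiberg bond order in the IAO basis, by charge the IAO charge, at B3LYP-D3(BJ)/def2-SVP. The saddle point shows a C5-H6 bond order of 0.42 at the transition state and a C6-H6 bond order of 0.38. Beside them stand a C5-C6 bond order of 1.11 and a C6-O8 bond order of 2.02. The bond order of C5-C6 at the transition state, 1.11, is larger than that of C6-H6, 0.38.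

Charges are best set side by side at the two points of the path. At the carbon that departs, the calculation has C6 with a charge of 0.25 e at the reactant end of the path and C6 with a charge of 0.32 e at the transition state. The migrating atom appears as H6 with a charge of 0.08 e at the reactant end of the path and H6 with a charge of 0.12 e at the transition state. The receiving carbon appears as C5 with a charge of -0.06 e at the reactant end of the path and C5 with a charge of 0.00 e at the transition state.

The motion across the saddle point can be divided among the bonds: of the stretching of the three forming and breaking bonds in the imaginary mode, C5-H6 makes up 85%. For the old bond to H6, of the stretching of the three forming and breaking bonds in the imaginary mode, C6-H6 makes up 15%. For the carbon-carbon bond, of the stretching of the three forming and breaking bonds in the imaginary mode, C5-C6 makes up 0%.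

There remains the course of the path as a whole. The path runs in one stage. Along the path C6-H6 and C5-H6 change together, and along the path C5-C6 lags behind C5-H6. In terms of progress, C5-H6 has covered 44% of the way to its product bond order at the transition state, and C6-H6 has covered 58% of the way to its product bond order. C5-C6 has covered -7% of the way to its product bond order. On average the three forming and breaking bonds stand at 32% of their change in bond order. The blind forecast that the transition state would be late does not hold: this is an early transition state.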